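`C[C@H:6]([C@H]1CO1)[OH:8]`

The bonds at issue, H6-H8, C6-H6, O8-H8 and C6-O8, take their names from the labels on C6 and O8 in `C[C@H:6]([C@H]1CO1)[OH:8]>>C[C:6]([C@H]1CO1)=[O:8].[H][H]`, with each hydrogen named for the atom it starts on. What changes in this step is this: a hydrogen-hydrogen bond forms, a carbon-hydrogen bond breaks, a hydrogen-oxygen bond breaks and a carbon-oxygen single bond becomes a double bond; the class of this step holds steps that start from one molecule, taken from two public data sets and computed anew, that share one pattern of such changes with it. In the steps of one class the same bonds change and the same ones share an atom; the members have at most 9 non-hydrogen atoms. The reactant, `C[C@@H:6]([OH:8])[C@H]1CO1`, is a secondary alcohol with an oxirane ring, three atoms in all, two carbons and one oxygen, attached at its carbinol carbon. That carbon, C6, carries four substituents as drawn: a methyl group, one ring carbon of the oxirane, the hydrogen H6 and the hydroxyl oxygen O8. Besides C6, O8 bears H8. The two hydrogens that the step removes stand on adjacent atoms, one on carbon and one on oxygen. C6-H6 breaks and O8-H8 breaks in the same step, and H6-H8 forms as a new bond between the two departing hydrogens. At the saddle point H8, H6, C6 and O8 are the four atoms of a ring. C6-O8 rises to a double bond. The product `C[C:6](=[O:8])[C@H]1CO1` is a ketone whose new carbonyl carbon C6 bears the methyl group and the oxirane ring carbon, and it stands beside molecular hydrogen, `[H][H]`. C6, a stereocentre as drawn in the reactant, carries no stereo mark in the product. Electronic energies in the gas phase, barriers from the minimum at the reactant end of the path; both levels on geometries from B3LYP-D3(BJ)/def2-SVP. This step's barrier is 91.1 kcal/mol at B3LYP/def2-SVP and 90.3 kcal/mol at B3LYP-D3(BJ)/def2-SVP: it moves by -0.8 kcal/mol. The 106 steps of its class computed alike show -0.5 kcal/mol in the median for that change, eight of ten between -1.0 kcal/mol and -0.3 kcal/mol: this step lies inside that span. A small median move, -0.5 kcal/mol: the allowance is what to mind; take the barrier at B3LYP/def2-SVP of a next step computed alike and add the median of its class; the barrier at B3LYP-D3(BJ)/def2-SVP should lie within 0.5 kcal/mol of that: of the steps counted, eight of ten or more bear that out. With nothing added this step's barriers at B3LYP/def2-SVP and at B3LYP-D3(BJ)/def2-SVP lie 0.8 kcal/mol apart; adding the median gives 90.6 kcal/mol and leaves 0.3 kcal/mol: within the allowance. This step is itself among the 106 steps counted.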